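`C[CH2:3][OH:1].COC(OC)/[CH:4]=[N:6]/C`

The bonds to make are H3-C4 and H1-N6, and the bonds to break are H3-C3 and O1-H1, in the reaction as drawn: `C[CH2:3][OH:1].COC(OC)/[CH:4]=[N:6]/C>>C[CH:3]=[O:1].COC(OC)[CH2:4][NH:6]C`. The step drawn here, read from left to right, is an uncatalysed transfer of two hydrogens from an alcohol to an imine. The alcohol on the left is ethanol, `C[CH2:3][OH:1]`. Its C3 carries a methyl group, two hydrogens, one of them H3, and the oxygen O1, and O1 carries H1. Its partner is the imine `C/[N:6]=[CH:4]/C(OC)OC`. There C4 is double-bonded to N6. N6 carries a methyl group, and C4 carries one hydrogen and a carbon that bears two methoxy groups. On the right stand acetaldehyde, `C[CH:3]=[O:1]`, and the amine `C[NH:6][CH2:4]C(OC)OC`. H3 passes from C3 to C4, and H1 passes from O1 to N6. C3-O1 rises to a double bond, and C3 ends as the aldehyde carbon. C4-N6 drops to a single bond. C4 ends as a methylene carbon between N6 and the carbon with the two methoxy groups, and N6 ends with three single bonds, to C4, to its methyl group and to the former H1. One set of geometries, optimised at B3LYP-D3(BJ)/def2-SVP, serves both levels; the comparison is of electronic energies in the gas phase; by reaction energy is meant the difference between the separate, relaxed molecules of the two sides. This step's reaction energy is -9.1 kcal/mol at B3LYP-D3(BJ)/def2-SVP and -7.4 kcal/mol at ωB97M-V/def2-TZVP; the shift is +1.7 kcal/mol. Among the 188 steps counted for this class, the median shift is +1.7 kcal/mol and eight of ten fall between +0.2 kcal/mol and +2.8 kcal/mol; among those counted, this step lies inside that span. Given a further step of the class, add 1.7 kcal/mol to its reaction energy at B3LYP-D3(BJ)/def2-SVP to estimate the one at ωB97M-V/def2-TZVP, give or take 1.5 kcal/mol (how far that span reaches from its median); the margin tells how well the one level can stand in for the other in this class, not how accurate either is; 1.5 kcal/mol of margin on a median of 1.7 kcal/mol is more than half: what carries to a further step is the direction of the shift more than its size. Worked on this step, -9.1 kcal/mol plus 1.7 kcal/mol makes -7.4 kcal/mol: the value at ωB97M-V/def2-TZVP, to the tenth; without the median shift the two values lie 1.7 kcal/mol apart.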